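`O=[C:5]=[C:7](Cl)Cl.[CH:6]#[CH:1]`

Two chlorine atoms sit on C7, and C7 is doubly bonded to C5, which carries the oxygen. In the other molecule, C6 and C1 each bear one hydrogen and are joined by a triple bond. The step as drawn is `O=[C:5]=[C:7](Cl)Cl.[CH:6]#[CH:1]>>O=[C:5]1[C:7](Cl)(Cl)[CH:1]=[CH:6]1`. As drawn, from left to right, this step is a [2+2] cycloaddition of a ketene with an alkyne to a cyclobutenone.

Reading the drawing, C7-C1 forms and C5-C6 forms, so two new bonds close a four-membered ring. C7-C5 drops to a single bond. The triple bond C6-C1 appears as a double bond in the product. The oxygen stays on C5 as a carbonyl group, and both chlorine atoms stay on C7, which now stands in the ring between C5 and C1.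

How high is the saddle point between these two sides? And how far does that number differ from one level of theory to another, with the structures held the same? The case under discussion is narrow: one saddle point and four levels, with no judgement among them. The saddle point and the minima on both sides were optimised at B3LYP-D3(BJ)/def2-SVP, and each of the other three levels is a single point on those geometries. The level is B3LYP-D3(BJ)/def2-SVP in the gas phase and the energies are given in electronic energy, unless something else is named; a barrier is counted from the separated molecules.

Taking the levels by name, one functional after another, set against B3LYP-D3(BJ)/def2-SVP, B3LYP/6-31G(d)//B3LYP-D3(BJ)/def2-SVP raises the barrier, counted from the separated molecules, by 2.1 kcal/mol, both in electronic energy in the gas phase. Next in that order, set against B3LYP-D3(BJ)/def2-SVP, PBE0-D3(BJ)/def2-TZVP//B3LYP-D3(BJ)/def2-SVP lowers the barrier, counted from the separated molecules, by 1.4 kcal/mol, both in electronic energy in the gas phase. Last in that order, set against B3LYP-D3(BJ)/def2-SVP, ωB97X-D/def2-SVP//B3LYP-D3(BJ)/def2-SVP raises the barrier, counted from the separated molecules, by 4.4 kcal/mol, both in electronic energy in the gas phase.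

With the shifts stated, the barriers themselves can be set down in the same sequence of levels. The barrier in electronic energy above the separated molecules in the gas phase, always with the saddle point and the minima on both sides as optimised at B3LYP-D3(BJ)/def2-SVP, comes to 15.6 kcal/mol at B3LYP-D3(BJ)/def2-SVP, 17.7 kcal/mol at B3LYP/6-31G(d), 14.2 kcal/mol at PBE0-D3(BJ)/def2-TZVP and 20.0 kcal/mol at ωB97X-D/def2-SVP.

The energy between the two sides of the step raises the same question: what does each level give for it? The geometry's own level gives a reaction energy of -56.8 kcal/mol in electronic energy between the separate, relaxed molecules of the two sides at B3LYP-D3(BJ)/def2-SVP in the gas phase. The first of the single points yields a reaction energy of -56.1 kcal/mol in electronic energy between the separate, relaxed molecules of the two sides at B3LYP/6-31G(d)//B3LYP-D3(BJ)/def2-SVP in the gas phase. The second yields a reaction energy of -60.4 kcal/mol in electronic energy between the separate, relaxed molecules of the two sides at PBE0-D3(BJ)/def2-TZVP//B3LYP-D3(BJ)/def2-SVP in the gas phase. The third yields a reaction energy of -61.3 kcal/mol in electronic energy between the separate, relaxed molecules of the two sides at ωB97X-D/def2-SVP//B3LYP-D3(BJ)/def2-SVP in the gas phase.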